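`COC[C:5](C(C)C)=[O+:3][BH3-:1]`

I start with what is drawn. C5 is the carbonyl carbon, and it carries an isopropyl group and a methoxymethyl group. O3 is bonded to C5 and to B1. O3 has a formal plus charge and B1 a formal minus charge. B1 holds H1 and two further hydrogens. I write the step out: `COC[C:5](C(C)C)=[O+:3][BH3-:1]>>COC[C@@H:5](C(C)C)[O:3][BH2:1]`.

As drawn, from left to right, this step is a hydride shift from boron to carbon in the Lewis adduct of a borane and a carbonyl compound.

Now the bonds. H1-C5 forms. B1-H1 breaks. C5-O3 drops to a single bond. The drawn product has no formal charges left, and C5 has become a stereocentre.

What should that cost? The forecaster reasoned that delivery from a negatively charged boron to a cationic carbonyl carbon would hold the barrier down. The forecaster reasoned that the two groups on C5 would dampen its electrophilicity and push the barrier up a little. And the energy of the whole step? The forecaster argued that a dative boron-oxygen link and a carbon-oxygen pi bond would give way to a strong covalent boron-oxygen bond and a carbon-hydrogen bond. It expected that exchange and the relief of charge separation to make the step strongly downhill.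

I fix my convention before any energy: barriers are counted from the reactant at its lowest located minimum; unless something else is named they are given in electronic energy, in the gas phase, at ωB97M-V/def2-TZVP//B3LYP-D3(BJ)/def2-SVP.

I go to the saddle point and commit to a barrier in electronic energy above the reactant at its lowest located minimum at ωB97M-V/def2-TZVP//B3LYP-D3(BJ)/def2-SVP in the gas phase that comes to 14.6 kcal/mol. The blind forecast of 13.0 kcal/mol for the barrier in electronic energy above the reactant at its lowest located minimum at ωB97M-V/def2-TZVP//B3LYP-D3(BJ)/def2-SVP in the gas phase lies 1.6 kcal/mol under the calculated value and counts as a hit.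

Now I walk through the kinds of energy, one at a time. Next on my ladder comes a barrier in electronic energy with zero-point energy above the reactant at its lowest located minimum at ωB97M-V/def2-TZVP//B3LYP-D3(BJ)/def2-SVP in the gas phase that comes to 13.8 kcal/mol. I step on to a barrier in enthalpy above the reactant at its lowest located minimum at ωB97M-V/def2-TZVP//B3LYP-D3(BJ)/def2-SVP in the gas phase that comes to 13.6 kcal/mol. Then I reach a barrier in free energy (harmonic, 1 atm) above the reactant at its lowest located minimum at ωB97M-V/def2-TZVP//B3LYP-D3(BJ)/def2-SVP in the gas phase that comes to 14.2 kcal/mol. The soft vibrations are my next concern, and for them I write down a barrier in free energy (low modes after Grimme, 1 atm) above the reactant at its lowest located minimum at ωB97M-V/def2-TZVP//B3LYP-D3(BJ)/def2-SVP in the gas phase that comes to 14.2 kcal/mol.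

One definition belongs here. The standard state of a free energy for dissolved species is the fixed reference concentration at which each species is counted.

With that settled, I note a barrier in free energy (harmonic, 1 M) above the reactant at its lowest located minimum at ωB97M-V/def2-TZVP//B3LYP-D3(BJ)/def2-SVP in the gas phase that comes to 14.2 kcal/mol. The last variant on my ladder is a barrier in free energy (low modes after Grimme, 1 M) above the reactant at its lowest located minimum at ωB97M-V/def2-TZVP//B3LYP-D3(BJ)/def2-SVP in the gas phase that comes to 14.2 kcal/mol.

Where does the count begin? So far every barrier starts from the reactant at its lowest located minimum. The path has a starting point of its own, and I take it now. From there I write down a barrier in electronic energy above the minimum at the reactant end of the path at ωB97M-V/def2-TZVP//B3LYP-D3(BJ)/def2-SVP in the gas phase that comes to 13.4 kcal/mol.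

Last, where does the step lead? I check the geometry level and find a reaction energy of -32.2 kcal/mol in electronic energy between the minima at the two ends of the path at B3LYP-D3(BJ)/def2-SVP in the gas phase. The path ends show a reaction energy of -32.9 kcal/mol in electronic energy between the minima at the two ends of the path at ωB97M-V/def2-TZVP//B3LYP-D3(BJ)/def2-SVP in the gas phase. The relaxed molecules show a reaction energy of -32.8 kcal/mol in electronic energy between the separate, relaxed molecules of the two sides at ωB97M-V/def2-TZVP//B3LYP-D3(BJ)/def2-SVP in the gas phase. The blind forecast of -36.0 kcal/mol for the reaction energy in electronic energy between the separate, relaxed molecules of the two sides at ωB97M-V/def2-TZVP//B3LYP-D3(BJ)/def2-SVP in the gas phase lies 3.2 kcal/mol under the calculated value.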